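Notes to self on this step: `c12N(CCc1cccc2)C(c1cc([c:1]([O-:4])c(c1)C#N)C#N)=O.[Cl:5][CH2:9]C(=O)NC>>O=C([CH2:9][O:4][c:1]1c(C#N)cc(C(=O)N2CCc3ccccc32)cc1C#N)NC.[Cl-:5]`.

Looking at these structures, the forecaster thought that O4 should go in at C9 from the side opposite Cl5. It expected C9 to invert as Cl5 leaves. What happens here is a substitution of halide by an aryloxide.

The forecaster judged the oxygen of the substrate a poor nucleophile. It reasoned that the two cyano groups next to the oxygen and the amide carbonyl opposite it would spread the negative charge strongly into the ring. It concluded that O4 should be a weak donor, far less basic than the oxygen of the parent phenoxide. It argued that part of this spreading of charge would have to be given up at the transition state, which would raise the barrier.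

From the chloroacetamide the forecaster expected help. It thought the carbonyl next to C9 would lower the energy of the carbon-chlorine antibonding orbital and would stabilise the electron-rich carbon at the transition state. It expected the amide hydrogen to offer some electrostatic support to the charge developing on chloride or oxygen.

For the height, the forecaster assumed that the electronic transition state would lie above the separated species. It reasoned that joining two molecules would then add a further cost in free energy.

For the geometry, the forecaster reasoned that a stabilised aryloxide would give up its charge reluctantly, so the chloride would have to depart substantially. It expected C9-Cl5 to be strongly stretched. It expected O4-C9 to be fairly tight compared with a strongly basic oxygen nucleophile.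

Now to the calculation. Both energies and geometries were obtained with a neural network potential, OrbMol v2. Energies are gas-phase free energy (Grimme's treatment of low modes, at 298 K and 1 atm), measured from the separated molecules, except where stated.

For the step as a whole the computation shows a reaction energy that comes to 31.3 kcal/mol between the separate, relaxed molecules of both sides. How high is the saddle point? The step comes out with a barrier of 28.0 kcal/mol. The blind guess of 19.0 kcal/mol for the barrier lay 9.0 kcal/mol too low. A single starting conformer underlies the barrier.

What does the saddle point look like? Around C9, the atoms O4 and Cl5 make an angle O4-C9-Cl5 of 173° in the transition state. The charges and the Wiberg bond orders are those of GFN2-xTB. Bond by bond, the computed values are a bond order of 0.47 for O4-C9 in the transition structure, a bond order of 0.34 for C9-Cl5 and a bond order of 1.29 for C1-O4.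

O4-C9 is the bond that forms. In the optimised structures the distances are an O4-C9 distance of 1.44 Å in the path's last minimum and an O4-C9 distance of 1.87 Å in the transition state. The forecast of 1.93 Å for O4-C9 proved 0.06 Å too long.

C9-Cl5 is the bond that breaks. Here the calculation finds C9-Cl5 of length 1.79 Å at the path's start and a C9-Cl5 distance of 2.41 Å at the saddle. The guess of 2.28 Å for C9-Cl5 was 0.13 Å too short. The potential mimics ωB97M-V/def2-TZVPD.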